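A: Start from the drawings. The amino member is `N/[N:1]=[N:5]\C[C:8](=O)[OH:9]`, the hydrogen member `[H]/[N:1]=[N:5]\C[C:8](=O)[OH:9]`. Both carry a carboxyl group, C8 with its hydroxyl oxygen O9, joined through one methylene carbon to N5 of a nitrogen-nitrogen double bond. The one change sits on N1, the far nitrogen: an amino group in one case, a hydrogen in the other.

B: And N1 is itself a reacting atom?

A: Yes. C8-N5 forms and closes a three-membered ring in the drawn product. C8-O9 breaks, and O9-N1 forms. N1-N5 drops to a single bond. The varied group stands directly on the atom that receives the oxygen. For the amino member the whole step is `N/[N:1]=[N:5]\C[C:8](=O)[OH:9]>>N[N:1]([N:5]1C[C:8]1=O)[OH:9]`.

B: What would one say from the structures alone?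

A: The forecaster pictured N1 as short of electrons at the transition state while O9 departs from C8. It reasoned that the lone pair of an amino group on N1 would stabilise that centre. It thought the same group would push density toward N5 and make it a better nucleophile toward C8. The forecaster expected the amino member to have the lower barrier by a clear margin.

B: Conventions, please.

A: Here energies are given in electronic energy at ωB97M-V/def2-TZVP//B3LYP-D3(BJ)/def2-SVP in the gas phase, unless something else is named, and a barrier is counted from the minimum at the reactant end of the path. On the order of the two members, the blind forecast that the amino member would have the lower barrier does not hold: the barrier in electronic energy above the minimum at the reactant end of the path at ωB97M-V/def2-TZVP//B3LYP-D3(BJ)/def2-SVP in the gas phase for the amino member, 97.0 kcal/mol, is higher than that for the hydrogen member, 95.8 kcal/mol.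

B: And the size of the difference?

A: The blind forecast of 6.0 kcal/mol for the gap by which the amino member would lie below the other, both barriers taken in electronic energy above the minimum at the reactant end of the path at ωB97M-V/def2-TZVP//B3LYP-D3(BJ)/def2-SVP in the gas phase, came out 7.2 kcal/mol too large. From one member to the other, the barrier in electronic energy above the minimum at the reactant end of the path at ωB97M-V/def2-TZVP//B3LYP-D3(BJ)/def2-SVP in the gas phase of the amino member lies 1.2 kcal/mol above that of the hydrogen member.

B: Then look at the two transition states. In each, the reacting atoms form a ring of four atoms. What is being counted?

A: Throughout, by bond order is meant the Wiberg bond order in the IAO basis, at B3LYP-D3(BJ)/def2-SVP. The group stands on N1. The bond to ask about next is O9-N1, where the share of its change in bond order that O9-N1 has made at the transition state of the hydrogen member, 64%, is larger than that at the transition state of the amino member, 48%.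

B: And the ring closure at the other nitrogen?

A: For that bond, the share of its change in bond order that C8-N5 has made at the transition state of the hydrogen member, 45%, is smaller than that at the transition state of the amino member, 71%.

B: How do the bonds stand within each member?

A: In the amino case, at the transition state of the amino member, C8-N5 is further along than O9-N1, and C8-N5 and C8-O9 are about equally far along at the transition state of the amino member. In the hydrogen case, C8-O9 is further along than C8-N5 at the transition state of the hydrogen member, and C8-O9 and O9-N1 are about equally far along at the transition state of the hydrogen member.

B: Is anything alike across the pair?

A: In the calculation, the two members are about the same in the mean share of their change in bond order that the three forming and breaking bonds have made, the share of its change in bond order that C8-O9 has made and the synchronicity, all at the transition state.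

B: Where does each step end?

A: At the product minima, the reaction energy in electronic energy between the minima at the two ends of the path at ωB97M-V/def2-TZVP//B3LYP-D3(BJ)/def2-SVP in the gas phase for the hydrogen member, 62.2 kcal/mol, is lower than that for the amino member, 72.5 kcal/mol.

B: Does the share that C8-N5 has made go along with the barrier here?

A: In this pair the lower barrier in electronic energy above the minimum at the reactant end of the path at ωB97M-V/def2-TZVP//B3LYP-D3(BJ)/def2-SVP in the gas phase goes with the smaller share of its change in bond order that C8-N5 has made at the transition state.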